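What happens to the bonds in the step `O=[C:3]1[CH2:6][CH:4]=[C:1](c2ccc(Cl)cc2)[CH2:7][O:2]1>>O=[C:3]=[O:2].Clc1ccc([C:1]([CH:4]=[CH2:6])=[CH2:7])cc1`, and how high is its barrier?

C6-C3 and C7-O2 have to break, and no bond forms between atoms that were apart. The remaining changes are changes of bond order: C6-C4 rises to a double bond, C1-C7 rises to a double bond, O2-C3 rises to a double bond, and C4-C1 drops to a single bond.

The reactant is a six-membered lactone ring, read around as O2, C3, C6, C4, C1 and C7, with C7 joined back to O2. C3 is the carbonyl carbon and carries an unlabelled oxygen through a double bond. C6 and C7 are methylene carbons, C4 bears one hydrogen, and C1 bears the para-chlorophenyl group. The one double bond of the ring as drawn lies between C4 and C1.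

With C6-C3 and C7-O2 broken, C3 keeps its two oxygens, and these three atoms leave as carbon dioxide, `O=[C:3]=[O:2]`. The four carbons C6, C4, C1 and C7 remain bonded as a chain, and this chain is the diene `[CH2:6]=[CH:4][C:1](=[CH2:7])c1ccc(Cl)cc1`. It has a double bond at each end, with C6 and C7 as its terminal carbons, and a single bond in the centre between C4 and C1. The para-chlorophenyl group stays on C1, an inner carbon of the chain. Read backwards, the same change is carbon dioxide adding one of its carbon-oxygen double bonds across the two ends of the diene, with C3 going to C6 and O2 going to C7. Both broken bonds belong to the ring, so the ring opens and one molecule gives two. What remains to settle is the height of the barrier for this single step.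

Energies are electronic, at B3LYP-D3(BJ)/def2-SVP; the barrier is counted from the minimum at the reactant end of the path; each number in a solvent rests on single points at the gas-phase geometries and is set against the gas phase; 0.5 kcal/mol or less counts as about the same. The calculation finds a barrier of 41.2 kcal/mol in the gas phase for this step. With the conductor-like model, acetonitrile lowers the barrier by 1.6 kcal/mol; toluene lowers it by 0.8 kcal/mol. With SMD, acetonitrile lowers the barrier by 1.1 kcal/mol; toluene lowers it by 0.3 kcal/mol: the second counts as about the same as in the gas phase. For each solvent the two continuum models, the conductor-like one and SMD, give barriers within 0.5 kcal/mol of each other. The charges are IAO charges. The labelled atoms are C1, O2, C3, C4, C6 and C7, the atoms of the ring as drawn; at them C6-C3 and C7-O2 break, C6-C4, C1-C7 and O2-C3 each rises to a double bond, and C4-C1 drops to a single bond. Signs aside, the labelled atoms bear about as much charge at the transition state as at the reactant end of the path. In every 100 steps computed alike whose labelled atoms bear about as much charge, signs aside, at the transition state, acetonitrile in the conductor-like model lowers the barrier in 54, raises it in 13 and leaves it about the same in 33: this step belongs to the 54 with the lower barrier; in SMD acetonitrile lowers this step's barrier.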